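`CC(=O)O[C:1]1=[C:3](C(F)(F)F)[C@@H:5]2CC[C@H:2]1[C:7]2=[O:4]`

C5-C7 and C2-C7 are the two bonds that must break in `CC(=O)O[C:1]1=[C:3](C(F)(F)F)[C@@H:5]2CC[C@H:2]1[C:7]2=[O:4]>>CC(=O)O[C:1]1=[CH:2]CC[CH:5]=[C:3]1C(F)(F)F.[C-:7]#[O+:4]`. Check the drawing atom by atom, and take on trust only what it shows. On the left, C7 bears O4 as a ketone and stands as a one-atom bridge between C5 and C2. C5 and C2 each also carry one hydrogen and one methylene group, and those two methylene groups are joined to each other. C1 and C3 share a double bond; C1 carries the acetoxy group and C3 the trifluoromethyl group. Counting round the ring without C7 gives six atoms: C1, C3, C5, the two methylene carbons and C2. That six-membered ring stays on the right, and C7 and O4 leave it as carbon monoxide. The double bonds are drawn elsewhere there: C1-C2 rises to a double bond, C5-C3 rises to a double bond, and C3-C1 drops to a single bond, while C7-O4 rises to a triple bond. On the right, C7 keeps O4 as its one partner.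

As drawn, from left to right, this step is a cheletropic loss of carbon monoxide from a cyclic ketone to a diene.

A claim about bonds needs defined terms for its numbers. The bond orders are of Wiberg's kind, in the IAO basis and the charges are IAO charges. Energies need the same care. The level is B3LYP-D3(BJ)/def2-SVP in the gas phase, the energies are given in electronic energy and a barrier is counted from the minimum at the reactant end of the path, unless something else is named.

Start at the reactant side, with the two bonds that C7 has to give up. How long are C5-C7 and C2-C7 at the opening of the stretch, and what bond order do they have there? The point at 1% of the stretch of the path in which the bonds change has an electronic energy at B3LYP-D3(BJ)/def2-SVP in the gas phase of 10.3 kcal/mol above the minimum at the reactant end of the path, with 1.59 Å for C5-C7 (bond order 0.88), 1.65 Å for C2-C7 (0.83).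

Keep an eye on C7, the atom that both bonds share. Where does the transition state lie? 50% of the stretch of the path in which the bonds change lies before the transition state. Does that place alone say how far C5-C7 and C2-C7 have changed at the transition state? The two breaking bonds have made 57% of their change in bond order at the transition state, on average: by that measure (under 40% early, over 60% late) it is central; where it lies on the way, in per cent of the stretch, is another measure. Along the path the bonds change in one stage.

A sceptic wants the height as well. How high is that transition state? The step has a barrier that comes to 34.5 kcal/mol in electronic energy above the minimum at the reactant end of the path at B3LYP-D3(BJ)/def2-SVP in the gas phase. Beside it stands a barrier that comes to 37.2 kcal/mol in electronic energy above the minimum at the reactant end of the path at ωB97M-V/def2-TZVP//B3LYP-D3(BJ)/def2-SVP in the gas phase.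

Now return to C7 on the far side. What remains of C5-C7 and C2-C7 beyond that transition state? The point at 98% of the stretch of the path in which the bonds change has an electronic energy at B3LYP-D3(BJ)/def2-SVP in the gas phase of 19.4 kcal/mol above the minimum at the reactant end of the path, with 2.62 Å for C5-C7 (bond order 0.05), 2.66 Å for C2-C7 (0.05). From the point at 98% of that stretch the energy has 12.3 kcal/mol yet to fall to the minimum at the product end of the path. The step carries a reaction energy that comes to 7.1 kcal/mol in electronic energy between the minima at the two ends of the path at B3LYP-D3(BJ)/def2-SVP in the gas phase.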